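`CCC(=O)[C:9](=[CH2:4])[CH2:2][N+:7](C)(C)[O-:8]>>CCC(=O)[C:9]([CH2:4][O:8][N:7](C)C)=[CH2:2]`

`C[N+:7](C)([CH2:2][C:9](CC#N)=[CH2:4])[O-:8]>>C[N:7](C)[O:8][CH2:4][C:9](CC#N)=[CH2:2]`

Read from left to right, both reactions drawn here are of one class: each is a [2,3]-Meisenheimer rearrangement of an allylic amine oxide.

The propanoyl member and the cyanomethyl member share one reacting framework: an amine oxide in which the positively charged nitrogen N7 bears two methyl groups, the negatively charged oxygen O8 and the methylene carbon C2. C2 is bonded to the alkene carbon C9, and C9 is joined by its double bond to the terminal methylene carbon C4. In each reaction, C4-O8 forms and C2-N7 breaks, while C4-C9 drops to a single bond and C9-C2 rises to a double bond.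

The one group that differs stands on C9. In the propanoyl member it is a propanoyl group, attached through its carbonyl carbon; in the cyanomethyl member it is a cyanomethyl group, attached through its methylene carbon. C9 takes part in neither C4-O8 nor C2-N7, and the group stands next to the carbons of those two bonds.

Each product is an uncharged alkene in which O8 links C4 to N7, N7 keeps both methyl groups, and C2 is the terminal methylene carbon.

A barrier means, for both members, the height above the reactant at its lowest located minimum; every barrier below is an electronic energy in the gas phase; which barrier is the lower is said only for gaps over 1.0 kcal/mol; one set of geometries, from B3LYP-D3(BJ)/def2-SVP, serves both levels.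

The propanoyl member comes to a barrier of 10.0 kcal/mol at B3LYP-D3(BJ)/def2-SVP, the cyanomethyl member to one of 14.8 kcal/mol; the gap is 4.8 kcal/mol, and the lower barrier is the propanoyl member's.

At ωB97M-V/def2-TZVP the barrier is 17.3 kcal/mol for the propanoyl member and 24.2 kcal/mol for the cyanomethyl member; the gap is 6.9 kcal/mol, and the lower barrier is the propanoyl member's.

Set against B3LYP-D3(BJ)/def2-SVP, ωB97M-V/def2-TZVP moves the propanoyl member's barrier by +7.3 kcal/mol and the cyanomethyl member's by +9.4 kcal/mol: the gap (the cyanomethyl member's barrier less the propanoyl member's) goes from +4.8 kcal/mol to +6.9 kcal/mol and so moves by 2.1 kcal/mol.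

Among 196 counted pairs that 103 reactions of the class form, 10.5 kcal/mol is the median size of a barrier's move and 1.1 kcal/mol that of a gap's; eight of ten gaps move by 2.6 kcal/mol or less; 110 of the pairs have a gap that is called at B3LYP-D3(BJ)/def2-SVP: at ωB97M-V/def2-TZVP the order is kept in 96 of these, turned round in none and too close to call in 14; this pair is among those counted.

For a further pair of this class, the gap at B3LYP-D3(BJ)/def2-SVP carries over to ωB97M-V/def2-TZVP as it is, within 2.6 kcal/mol in eight cases of ten; a single barrier is another matter: its median move, 10.5 kcal/mol, is at least twice the gap's, 1.1 kcal/mol; how true either level is lies outside these numbers.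

Worked on this pair: a move of 2.1 kcal/mol, within the allowance of 2.6 kcal/mol; the order of the two holds, with the propanoyl member the lower at B3LYP-D3(BJ)/def2-SVP as at ωB97M-V/def2-TZVP.

How often such an estimate holds was counted on some computed cases of the class; for further cases it may hold less often.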